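Start with the drawing: `COC(=O)[c:7]1[n:9][cH:11][cH:8][n:5][n:3]1.CS[CH:1]=[CH2:6]>>COC(=O)[C@:7]12[N:9]=[CH:11][C@H:8]([N:5]=[N:3]1)[CH2:6][C@H:1]2SC`. The ester group sits on C7, a ring carbon flanked by N3 and N9. C8 carries a hydrogen and stands between N5 and C11. On the alkene, the methylthio group sits on C1, and C6 is the bare methylene end. The two new bonds are C7-C1 and C8-C6, so the ester-bearing carbon becomes the neighbour of the carbon holding sulfur. C1-C6 drops to a single bond, and N3-N5 rises to a double bond in the product.

As drawn, from left to right, this step is a Diels-Alder reaction of an azine with an alkene.

The saddle point and the minima on both sides were optimised at B3LYP-D3(BJ)/def2-SVP, and every other level here is a single point on those structures. A synthetic chemist reading such a result has three plain questions. How high is the barrier? What reaction energy goes with the step? And how far does each number differ from level to level?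

Unless something else is named, an energy here is an electronic energy at B3LYP-D3(BJ)/def2-SVP in the gas phase, and a barrier is counted from the separated molecules. For the geometry's own level, the calculation gives a barrier of 9.2 kcal/mol at B3LYP-D3(BJ)/def2-SVP in the gas phase, in electronic energy, above the separated molecules. The first single point on those structures has a barrier of 21.6 kcal/mol at B3LYP/def2-SVP//B3LYP-D3(BJ)/def2-SVP in the gas phase, in electronic energy, above the separated molecules. The second has a barrier of 21.5 kcal/mol at B3LYP/6-31G(d)//B3LYP-D3(BJ)/def2-SVP in the gas phase, in electronic energy, above the separated molecules. Next in the order stands a barrier of 9.1 kcal/mol at B3LYP-D3(BJ)/6-31G(d)//B3LYP-D3(BJ)/def2-SVP in the gas phase, in electronic energy, above the separated molecules. Then comes a barrier of 11.1 kcal/mol at M06-2X/6-31G(d)//B3LYP-D3(BJ)/def2-SVP in the gas phase, in electronic energy, above the separated molecules. The last single point has a barrier of 9.9 kcal/mol at PBE0-D3(BJ)/def2-TZVP//B3LYP-D3(BJ)/def2-SVP in the gas phase, in electronic energy, above the separated molecules.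

Now the energy of the whole step, from the two starting molecules to the bridged product. In the same order of levels, the calculation has a -18.2 kcal/mol reaction energy at B3LYP-D3(BJ)/def2-SVP in the gas phase, in electronic energy, between the separate, relaxed molecules of the two sides. The first two single points give a -6.0 kcal/mol reaction energy at B3LYP/def2-SVP//B3LYP-D3(BJ)/def2-SVP in the gas phase, in electronic energy, between the separate, relaxed molecules of the two sides and a -6.9 kcal/mol reaction energy at B3LYP/6-31G(d)//B3LYP-D3(BJ)/def2-SVP in the gas phase, in electronic energy, between the separate, relaxed molecules of the two sides. The next two give a -19.1 kcal/mol reaction energy at B3LYP-D3(BJ)/6-31G(d)//B3LYP-D3(BJ)/def2-SVP in the gas phase, in electronic energy, between the separate, relaxed molecules of the two sides and a -24.2 kcal/mol reaction energy at M06-2X/6-31G(d)//B3LYP-D3(BJ)/def2-SVP in the gas phase, in electronic energy, between the separate, relaxed molecules of the two sides. The last one gives a -21.8 kcal/mol reaction energy at PBE0-D3(BJ)/def2-TZVP//B3LYP-D3(BJ)/def2-SVP in the gas phase, in electronic energy, between the separate, relaxed molecules of the two sides.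

That leaves the gaps between barriers, taken level by level against the geometry's own. Start with the dispersion term, which has a number of its own: at B3LYP-D3(BJ)/def2-SVP, in electronic energy, the D3(BJ) dispersion term lowers the barrier, counted from the separated molecules, by 12.4 kcal/mol. Next in the order, with B3LYP-D3(BJ)/def2-SVP as the reference, B3LYP/6-31G(d)//B3LYP-D3(BJ)/def2-SVP gives a barrier, counted from the separated molecules, that is 12.3 kcal/mol higher, in electronic energy in the gas phase. For the level after that, with B3LYP-D3(BJ)/def2-SVP as the reference, B3LYP-D3(BJ)/6-31G(d)//B3LYP-D3(BJ)/def2-SVP moves the barrier, counted from the separated molecules, by no more than 0.1 kcal/mol, which counts as about the same, in electronic energy in the gas phase. Then, with B3LYP-D3(BJ)/def2-SVP as the reference, M06-2X/6-31G(d)//B3LYP-D3(BJ)/def2-SVP gives a barrier, counted from the separated molecules, that is 1.9 kcal/mol higher, in electronic energy in the gas phase. And for the last level, with B3LYP-D3(BJ)/def2-SVP as the reference, PBE0-D3(BJ)/def2-TZVP//B3LYP-D3(BJ)/def2-SVP moves the barrier, counted from the separated molecules, by no more than 0.7 kcal/mol, which counts as about the same, in electronic energy in the gas phase.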